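`C=[CH:9][NH:2][CH:8]=[O:1]`

Which bonds have to be made and broken among C9, O1, N2 and C8 in `C=[CH:9][NH:2][CH:8]=[O:1]>>[H]/[N:2]=[CH:8]/[O:1][CH:9]=C`? In this step, as in every member of its class, a carbon-oxygen bond forms, a carbon-nitrogen bond breaks, a carbon-nitrogen single bond becomes a double bond and a carbon-oxygen double bond becomes a single bond; the members are steps that start from one molecule, all from two public data sets and recomputed here. Membership goes by the changing bonds and by which of them share an atom, not by what else the molecule bears; the largest member has 10 non-hydrogen atoms.

What is the reactant? It is a formamide with a vinyl group on its nitrogen. N2 bears one hydrogen and stands between C8 and C9. C8 bears one hydrogen and a double bond to O1. C9 bears one hydrogen and a double bond to the methylene end of the vinyl group.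

Which atoms take part in the exchange? The vinyl group passes, through C9, from N2 to O1: C9-O1 forms and N2-C9 breaks. In the same step N2-C8 rises to a double bond and C8-O1 drops to a single bond.

What ring do the reacting atoms make? At the saddle point C9, O1, C8 and N2 form a ring of four atoms.

What is new in the product? It is an imidate: O1 now bears the vinyl group and C8, and N2 bears its hydrogen and the double bond to C8.

The geometries come from B3LYP-D3(BJ)/def2-SVP; the barriers, electronic energies in the gas phase, count from the minimum at the reactant end of the path.

Between M06-2X/def2-TZVP and ωB97M-V/def2-TZVP this step's barrier moves by -2.6 kcal/mol: from 69.0 kcal/mol to 66.4 kcal/mol. The class's own record, 122 steps computed alike: a median move of -2.3 kcal/mol, eight of ten from -3.6 kcal/mol to -1.6 kcal/mol: this step lies inside that span. In eight of ten or more of these steps the class's median, added to the barrier at M06-2X/def2-TZVP, gave the barrier at ωB97M-V/def2-TZVP to within 1.3 kcal/mol: on a next step of the class computed alike allow for that much. With nothing added this step's barriers at M06-2X/def2-TZVP and at ωB97M-V/def2-TZVP lie 2.6 kcal/mol apart; once the median is added the distance is 0.3 kcal/mol (the sum: 66.7 kcal/mol): within the allowance. This step belongs to the 122 steps counted.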